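Student: How close can somebody get to the transition state of this ring closure from the drawing alone?

Start with what the forecaster could see, and what not. It had the two structures, the open chain `C[C:9](C)=[C:6](N)/[N:2]=[CH:4]\N` and the cage `C[C:9]1(C)[N:2]2[C:6]1(N)[CH:4]2N`. It had the list of bonds that change, the method and the medium. It had no energy, no length and no bond order from the calculation.

Read the drawing yourself before we go on. In the open chain C9 carries two methyl groups and is doubly bonded to C6. C6 bears an amino group and is singly bonded to N2. N2 is doubly bonded to C4, and C4 bears the second amino group. In the product C6-C4 forms and C9-N2 forms. C6-C9 drops to a single bond, and C4-N2 drops to a single bond as well. The link between C6 and N2 is there on both sides of the arrow. The product therefore holds two three-membered rings that share this link: one made of C9, N2 and C6, the other of N2, C6 and C4.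

Now the forecaster's line of thought. The forecaster reasoned that closing two small rings at once out of a conjugated chain should be very costly. It reasoned that the cage would lie high in energy above the open chain, and that the conjugation of the chain would be given up on the way. The forecaster thought that the two amino groups would stabilise the open chain and would give the cage no relief. It thought that N2 would tolerate its place at the bridgehead of two small rings poorly. The forecaster concluded that the barrier should be very large. Since the product was expected to be so high in energy, the forecaster expected a late transition state with both new bonds already contracted. On the lengths, the forecaster expected the carbon-carbon contact to be a little longer at the transition state than the carbon-nitrogen contact.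

So much for reasoning from the drawing. We turn to the optimised saddle point, where the reacting atoms C6, C4, N2 and C9 form a ring of four atoms. We take the carbon-carbon contact to begin with. The calculation finds C6-C4 measuring 1.59 Å at the transition state. On this distance, the forecast of 2.05 Å for C6-C4 is 0.46 Å longer than the calculated value. For scale, the finished cage has C6-C4 measuring 1.49 Å at the product end of the path.

The carbon-nitrogen contact comes next. In the same structure we meet C9-N2 measuring 2.21 Å at the transition state. The forecast of 1.95 Å for C9-N2 is 0.26 Å shorter than the calculated value. The cage itself has C9-N2 measuring 1.49 Å at the product end of the path.

Lengths are one way to ask how far a bond has come, and bond orders are another. A word on definitions: the charges are IAO charges and the bond orders are of Wiberg's kind, in the IAO basis, at B3LYP-D3(BJ)/def2-SVP. Counted this way, C6-C4 has covered 79% of the way to its product bond order at the transition state, and C9-N2 has covered 44% of the way to its product bond order. Over both of them, the two forming bonds have made 62% of their change in bond order on average. That brings us to the place of the saddle point on the path: the blind forecast that the transition state would be late holds: the transition state is late.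

What remains is the height of the climb. Before any energy, the convention: energies are given in electronic energy at M06-2X/def2-TZVP//B3LYP-D3(BJ)/def2-SVP in the gas phase, unless something else is named, and a barrier is counted from the minimum at the reactant end of the path. The cage stands at a 33.4 kcal/mol reaction energy in electronic energy between the minima at the two ends of the path at M06-2X/def2-TZVP//B3LYP-D3(BJ)/def2-SVP in the gas phase. For the climb itself the computed result is a 74.1 kcal/mol barrier in electronic energy above the minimum at the reactant end of the path at M06-2X/def2-TZVP//B3LYP-D3(BJ)/def2-SVP in the gas phase. As to that height, the blind forecast of 58.0 kcal/mol for the barrier in electronic energy above the minimum at the reactant end of the path at M06-2X/def2-TZVP//B3LYP-D3(BJ)/def2-SVP in the gas phase lies 16.1 kcal/mol under the calculated value.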